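`O=[c:6]1oc[cH:10][nH:9]1>>O=[C:6]1OC=[C-:10][NH2+:9]1` is the first reaction, and `C#[C:7][CH2:8][N:2](N)C(=C)C>>C#[C:7][N@+:2](N)(C(=C)C)[CH2-:8]` is the second reaction.

Which has the higher barrier, the shift of a hydrogen from carbon to nitrogen in the ring or the shift of an ethynyl group from carbon to nitrogen in the open chain, and is the gap between the two the same in electronic energy and in free energy?

The first reaction starts from `O=[c:6]1oc[cH:10][nH:9]1`. The molecule is a ring of five atoms. Going round it, one meets C6, a ring oxygen, a carbon with one hydrogen, C10 and N9, and N9 closes the ring back to C6. C6 is a carbonyl carbon: it holds an oxygen outside the ring by a double bond, and inside the ring it stands between the oxygen and the nitrogen. C10 bears H10. N9 bears a hydrogen of its own. C10 and N9 are direct neighbours in the ring.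

Two bonds change as drawn. C10-H10 breaks, and N9-H10 forms. H10 leaves its carbon and lands on the nitrogen next door, across one ring bond. The ring itself stays closed, and the carbonyl oxygen and the ring oxygen keep their places.

The outcome is `O=[C:6]1OC=[C-:10][NH2+:9]1`. N9 now holds two hydrogens beside its two ring bonds, and it is drawn with a positive formal charge. C10 has no hydrogen left. It keeps its double bond to the ring carbon beside it and is drawn with a negative formal charge. Plus and minus stand on atoms that are bonded to each other, and the molecule as a whole is neutral.

The second reaction starts from `C#[C:7][CH2:8][N:2](N)C(=C)C`. It is an open chain built around N2. N2 carries three groups: an amino group, which makes a nitrogen-nitrogen bond; an isopropenyl group, that is a carbon with a methyl group and a double bond to a terminal methylene; and a propargyl group. In the propargyl group the methylene C8 is bonded to N2, C7 is bonded to C8, and C7 holds a triple bond to a terminal carbon with one hydrogen.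

Here too two bonds change as drawn. C8-C7 breaks, and N2-C7 forms. The ethynyl group is C7 and the alkyne carbon bonded to it, and it moves over from the methylene to the nitrogen. C8 stays bonded to N2 throughout, and it keeps both of its hydrogens. Every hydrogen of the molecule stays on the atom that held it at the start.

The outcome is `C#[C:7][N@+:2](N)(C(=C)C)[CH2-:8]`. N2 now has four groups: the ethynyl group, the methylene C8, the amino group and the isopropenyl group. It is drawn with a positive formal charge and as a stereocentre. C8 is left with N2 and two hydrogens as its partners, and it is drawn with a negative formal charge. Again the two charges stand on bonded neighbours in a neutral molecule.

The drawings have much in common. In each, something moves from a carbon to the nitrogen bonded to that carbon. In each, one bond breaks and one forms. In each, a neutral molecule without formal charges ends with a positive nitrogen next to a negative carbon. Nothing is added and nothing departs.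

The drawings also part in many ways. One molecule is a ring with two oxygens and a carbonyl group; the other is a chain with two nitrogens, an alkene and an alkyne. The negative carbon is part of a double bond in the ring, and a methylene with single bonds alone in the chain. The moving piece is one hydrogen atom in the ring and a group of two carbons in the chain. The ring holds three bonds to hydrogen, the chain ten.

On the count of molecules and on the atoms that move, in the first reaction a hydrogen is among the atoms whose bonds form or break, in the second reaction none is; both start from one molecule and end as one.

Each barrier is counted from the minimum at the reactant end of the path; all stand at ωB97M-V/def2-TZVP on geometries from B3LYP-D3(BJ)/def2-SVP in the gas phase. Zero-point and thermal terms come from a frequency calculation at B3LYP-D3(BJ)/def2-SVP, at 298.15 K.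

For the first reaction, in kcal/mol: 92.4 in electronic energy, 88.5 with zero-point energy, 88.5 as an enthalpy, 88.5 as a free energy (harmonic, 1 atm), 88.5 as a free energy (low modes after Grimme, 1 M).

For the second reaction, in kcal/mol: 93.7 in electronic energy, 91.2 with zero-point energy, 91.0 as an enthalpy, 91.8 as a free energy (harmonic, 1 atm), 91.5 as a free energy (low modes after Grimme, 1 M).

A move of the standard state from 1 atm to 1 M changes neither free-energy barrier: one species goes in and one saddle point comes out in each reaction. Apart from the standard state, the last step moves the first reaction's barrier by 0.0 and the second's by -0.3 kcal/mol: the low modes' treatment after Grimme.

For the ring's hydrogen shift and the chain's ethynyl shift side by side, in electronic energy the second reaction's barrier is the higher by 1.3 kcal/mol, in free energy (low modes after Grimme, 1 M) by 3.0 kcal/mol: the gap has grown by 1.7 kcal/mol.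

Between the hydrogen shift and the ethynyl shift, with zero-point energy the first reaction's barrier changes by -3.9 and the second reaction's by -2.5 kcal/mol: the lower step, by 1.4 kcal/mol, is the first reaction's.

Counting the bonds to hydrogen off the drawings gives three for the ring and ten for the chain; the first reaction has three modes above 2,500 cm-1 in the reactant and two at the saddle point; the second has ten and ten; in both the first count equals the number of bonds to hydrogen atoms; the first reaction has one such mode fewer at its saddle point and one bond to hydrogen that breaks, C10-H10; the second reaction has none fewer and none that breaks.

The bond C10-H10 breaks in the ring, and in the calculation the modes above 2,500 cm-1 move the first reaction's barrier by -4.9 and the second's by +0.1 kcal/mol: the first reaction's part is the lower by 5.0 kcal/mol; all other modes together move the first's by +1.0 and the second's by -2.6 kcal/mol.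

Hydrogen shift beside ethynyl shift: in this pair, as in 79 of 100 of its kind, the lower zero-point step is that of the reaction with a hydrogen among the atoms whose bonds form or break.

In the first reaction the bond to hydrogen that is being broken has lost its stiff stretch at the saddle point: that motion has become the way over the barrier; half a quantum of a stretch near 3,000 cm-1, some 4 kcal/mol, is no longer there to be paid.

For the ring whose hydrogen passes from carbon to nitrogen, -3.9 kcal/mol is the first reaction's zero-point step; the 624 reactions from one molecule, where a hydrogen goes from carbon to nitrogen, have a median of -3.9, with the first tenth at -4.9 and the last at -3.1 kcal/mol: it lies between the two tenths.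

Next to it stands the chain that hands its ethynyl group from carbon to nitrogen: among the 5,257 reactions from one molecule with no hydrogen among the atoms whose bonds form or break the zero-point step has a median of -1.9 and its first and last tenth at -3.3 and -0.8 kcal/mol: the second reaction's, -2.5 kcal/mol, lies between these two tenths.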